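Look at the groups on the reacting atoms, as drawn. The diazo compound `C[C:3](C)=[N+:6]=[N-:4]` carries two methyl groups on C3. The alkene of the ethoxy member, `CCO[CH:1]=[C:8](C)C`, carries two methyl groups on C8 and an ethoxy group on C1. The whole reaction of that member is `C[C:3](C)=[N+:6]=[N-:4].CCO[CH:1]=[C:8](C)C>>CCO[CH:1]1[C:3](C)(C)[N:6]=[N:4][C:8]1(C)C`. C3-C1 forms, N4-C8 forms, and a ring of five atoms closes. What is different in the other member? Here it is: `C[C:3](C)=[N+:6]=[N-:4].COC[CH:1]=[C:8](C)C>>COC[CH:1]1[C:3](C)(C)[N:6]=[N:4][C:8]1(C)C`. The diazo compound stays, the two methyl groups on C8 stay, and the group on C1 is the one change.

Where does that change sit? On C1 itself, an atom that gains a bond. In the ethoxy member an oxygen stands directly on C1. In the methoxymethyl member a methylene group stands between that oxygen and C1.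

What would you expect from this? The forecaster reasoned that the oxygen on C1 would push electron density into the double bond. It argued that a diazoalkane should react fastest with an electron-poor alkene, and that the ethoxy alkene would therefore be a poor electronic match. The forecaster expected the methylene group in the methoxymethyl member to insulate the oxygen from the double bond. It concluded that the methoxymethyl member would have the lower barrier, and that the gap should be moderate.

Here the level is ωB97M-V/def2-TZVP//B3LYP-D3(BJ)/def2-SVP in the gas phase, energies are told in electronic energy and a barrier is measured from the separated molecules, save where something else is named. On the order of the two barriers, the blind forecast that the methoxymethyl member would have the lower barrier holds: the barrier in electronic energy above the separated molecules at ωB97M-V/def2-TZVP//B3LYP-D3(BJ)/def2-SVP in the gas phase for the ethoxy member, 16.1 kcal/mol, is higher than that for the methoxymethyl member, 13.9 kcal/mol. The blind forecast of 2.5 kcal/mol for the gap by which the methoxymethyl member would lie below the other, both barriers taken in electronic energy above the separated molecules at ωB97M-V/def2-TZVP//B3LYP-D3(BJ)/def2-SVP in the gas phase, came out 0.3 kcal/mol too large, which counts as a hit. Going from the methoxymethyl group on C1 to the ethoxy group, the barrier in electronic energy above the separated molecules at ωB97M-V/def2-TZVP//B3LYP-D3(BJ)/def2-SVP in the gas phase of the ethoxy member lies 2.2 kcal/mol above that of the methoxymethyl member.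

Now look at each transition state, one forming bond at a time. The bond orders are of Wiberg's kind, in the IAO basis, at B3LYP-D3(BJ)/def2-SVP. Take C3-C1, the bond on the atom that carries the changed group, and set N4-C8 beside it: how do they stand to each other? At the transition state of the ethoxy member, C3-C1 and N4-C8 are about equally far along. At the transition state of the methoxymethyl member, C3-C1 and N4-C8 are about equally far along. Side by side, the two members are about the same in the mean share of their change in bond order that the two forming bonds have made, the share of its change in bond order that C3-C1 has made, the share of its change in bond order that N4-C8 has made and the synchronicity, all at the transition state.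

Where on the path do these saddle points sit? The transition state is early in both members. And where does the step end? The reaction energy in electronic energy between the separate, relaxed molecules of the two sides at ωB97M-V/def2-TZVP//B3LYP-D3(BJ)/def2-SVP in the gas phase for the methoxymethyl member, -45.0 kcal/mol, is lower than that for the ethoxy member, -40.2 kcal/mol. For one more look at the barriers, the barrier in electronic energy above the separated molecules at B3LYP-D3(BJ)/def2-SVP in the gas phase for the ethoxy member, 12.8 kcal/mol, is higher than that for the methoxymethyl member, 9.7 kcal/mol.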